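In the nitrile sulfide `Fc1cccc([C:2]#[N+:9][S-:1])c1`, C2 carries a phenyl ring with a fluorine in the meta position, N9 stands between C2 and S1 with a formal positive charge, and S1 closes the chain with a formal negative charge. The fluorine is attached to no reacting atom, and the phenyl ring is joined to C2 by one bond. In the alkyne `C[C:8]#[C:3]Br`, a methyl group sits on C8 and a bromine on C3, so the two ends of the triple bond carry different groups, and neither end bears a hydrogen. The whole reaction as drawn is `Fc1cccc([C:2]#[N+:9][S-:1])c1.C[C:8]#[C:3]Br>>C[c:8]1[s:1][n:9][c:2](-c2cccc(F)c2)[c:3]1Br`.

Reading the labels across the arrow, the open chain of C2, N9 and S1 is closed by the two alkyne carbons. C2-C3 forms, so the carbon with the aryl group meets the carbon with the bromine. S1-C8 forms in the same step, so the sulfur meets the carbon with the methyl group. The product `C[c:8]1[s:1][n:9][c:2](-c2cccc(F)c2)[c:3]1Br` is an isothiazole, a five-membered ring of S1, N9, C2, C3 and C8. Every ring carbon of that product carries a substituent, and neither S1 nor N9 carries one. The formal charges drawn on N9 and S1 are absent from it. All atoms of both reactants reappear in the product, so nothing leaves. What remains open is how high the saddle point between these structures lies.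

Each number in a solvent rests on single points at the gas-phase geometries, in electronic energy at B3LYP-D3(BJ)/def2-SVP, and is set against the gas phase; the barrier is counted from the complex of the two partners; up to 0.5 kcal/mol counts as about the same. The calculation arrives at a barrier of 17.0 kcal/mol in the gas phase. The saddle point in question is the one that links C2 with C3 and S1 with C8. The conductor-like model raises the barrier by 0.9 kcal/mol in acetonitrile and raises it by 0.4 kcal/mol in toluene: the second counts as about the same as in the gas phase. SMD raises the barrier by 0.8 kcal/mol in acetonitrile and raises it by 0.5 kcal/mol in toluene: the second counts as about the same as in the gas phase. Which of the two continuum models is used, the conductor-like one or SMD, moves the barrier by no more than 0.5 kcal/mol for either solvent. The charges are IAO charges. The labelled atoms are S1 and N9 of the nitrile sulfide chain, C2 with its aryl group, C3 with its bromine and C8 with its methyl group; at them C2-C3 and S1-C8 form, while C2-N9 and C3-C8 are drawn as triple bonds in the reactants and as ring bonds in the product. At the transition state the labelled atoms bear about as much charge, signs aside, as at the reactant end of the path. Of every 100 steps computed alike whose labelled atoms bear about as much charge, signs aside, at the transition state, acetonitrile in the conductor-like model lowers the barrier in 48, leaves it about the same in 35 and raises it in 17: this step is one of the 17 with the higher barrier; in SMD acetonitrile raises this step's barrier.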